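One bond has to be made and one broken in `COC(=O)c1ccc([C:8](=[O:3])/[CH:5]=[C:6](/C)[O:1][CH:7]=O)cc1>>COC(=O)c1ccc(/[C:8]([O:3][CH:7]=O)=[CH:5]/[C:6](C)=[O:1])cc1`: O3-C7 forms and O1-C7 breaks. As drawn, from left to right, this step is a 1,5-shift of an acyl group between the two oxygens of an enol ester of a 1,3-dicarbonyl compound.

Take the left side first, `COC(=O)c1ccc([C:8](=[O:3])/[CH:5]=[C:6](/C)[O:1][CH:7]=O)cc1`. It is built on a benzene ring with two groups para to each other. One is a methyl ester, and none of its atoms carries a label. The other is the ketone carbon C8, which is double-bonded to O3 and singly bonded to C5. C5 bears one hydrogen and is double-bonded to C6. C6 carries a methyl group and O1. O1 is singly bonded to C7, the carbon of a formyl group, and C7 bears one hydrogen and a doubly bonded oxygen that has no label. So the starting material is an aryl ketone at one end of the chain and the formate ester of an enol at the other.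

Now the right side, `COC(=O)c1ccc(/[C:8](=[CH:5]/[C:6](C)=[O:1])[O:3][CH:7]=O)cc1`. It has the same atoms and the same groups, joined differently. The formyl group sits on O3, with its hydrogen and its unlabelled oxygen still on C7. C8 now bears the benzene ring, O3 and a double bond to C5. C6 is now a ketone carbon, with its methyl group and O1, which makes this end a methyl ketone. The enol ester has moved to the aryl end of the chain, and the ketone to the methyl end.

The five atoms O3, C8, C5, C6 and O1 form the chain along which the formyl group travels, from one end to the other. Inside that chain the drawn bonds rearrange as well. C8-C5 rises to a double bond, and C6-O1 rises to a double bond. O3-C8 drops to a single bond, and C5-C6 drops to a single bond. All of this belongs to the same step.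

The surroundings of the reacting atoms are simple to list. C7 and C5 each bear one hydrogen. C6 bears the methyl group. C8 bears the benzene ring, with the methyl ester para to it.

Counted from the minimum at the reactant end of the path, the energies are electronic, at B3LYP-D3(BJ)/def2-SVP in the gas phase; how far a bond has come is measured by the share made of its change in Wiberg bond order from end to end of the path. This step's barrier is 10.3 kcal/mol and its reaction energy +0.1 kcal/mol. The saddle point has O3-C7 at 1.67 Å (bond order 0.54) and O1-C7 at 1.68 Å (bond order 0.53). There the two forming and breaking bonds have come 51% of their way on the mean; in its class, 73 steps computed alike, the median is 50% and eight of ten lie between 49% and 51%: this step lies at the upper edge of that span, within a point of its end. Up to a reaction energy of +0.3 kcal/mol, their median, these steps make up the half with the lower reaction energies, with saddle points at a median of 50%; the other half at 51%: within a point of each other: in this class the two halves do not part; this step is of the half with the lower reaction energies. Beside two other classes computed alike, from the most downhill on, each with its median reaction energy and the median of how far the bonds have come at its saddle points: a 1,3-dipolar cycloaddition of a nitrone to an alkyne, 223 steps: -43.3 kcal/mol, 31%; a [2+2] cycloaddition of a ketene with a carbonyl compound to a beta-lactone, 342 steps: -30.7 kcal/mol, 34%; this step's class, 73 steps: +0.3 kcal/mol, 50%. Eight of ten or more of the steps of this step's class keep within one point of its median; allow for as much on a next step of the class.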